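The substituents at the reacting atoms can be read directly from the drawing: `COC(=O)c1ccc([C@@H:8]2[CH:4]=[CH:5][CH2:6]2)cc1>>COC(=O)c1ccc(/[CH:8]=[CH:4]/[CH:5]=[CH2:6])cc1`. On the left stands `COC(=O)c1ccc([C@@H:8]2[CH:4]=[CH:5][CH2:6]2)cc1`, a cyclobutene with a single aryl group on its four-membered ring. That aryl group is a benzene ring with a methyl ester para to the point of attachment. All the substitution of the reacting carbons lies at C8, which carries the aryl group and one hydrogen, and which is drawn as a stereocentre. Its two ring neighbours are C4 and C6. C6 is a methylene carbon, joined to C8 and C5, and carries two hydrogens. C4 and C5 are the alkene carbons of the ring, each with one hydrogen. The ester group sits on none of these four atoms: the benzene ring stands between it and C8, and its carbonyl carbon is attached to the ring carbon para to C8. On the right stands `C=C/C=C/c1ccc(C(=O)OC)cc1`, an open-chain diene with the same aryl group on one terminus and a methylene group at the other.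

As drawn, from left to right, this step is an electrocyclic ring opening of a cyclobutene.

The account of the bonds is short. The bond that breaks is C8-C6, the ring bond between the carbon with the aryl group and the methylene carbon. C8-C4 rises to a double bond. C5-C6 rises to a double bond. C4-C5 drops to a single bond. The drawn structures show no new connection between atoms: the four reacting carbons stay linked as a chain, C8 to C4 to C5 to C6, and the opening of the ring consists of the loss of the one link that joined the ends of that chain. Each of the four carbons keeps its hydrogens, so C6 remains a methylene carbon, now the unsubstituted terminus of the diene. C8 keeps its aryl group and becomes the substituted terminus, with the benzene ring attached directly to the new double bond. The ester group stays as drawn, and none of its bonds is among those that change.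

At B3LYP-D3(BJ)/def2-SVP in the gas phase: electronic energies, counted from the minimum at the reactant end of the path; a bond's progress is the share made of its change in Wiberg bond order between the path's two ends. 27.4 kcal/mol is the barrier, -13.6 kcal/mol the reaction energy. The saddle point in numbers: C8-C6 2.15 Å (bond order 0.57). 45%: so far the breaking bond has come at the saddle point; over 210 steps of the class, computed alike, the median is 45%, and the middle eight tenths run from 41% to 49%: this step lies inside that span. Halved at the median of their reaction energies, -9.5 kcal/mol, these steps show a median of 46% at the saddle points of the more downhill half and of 43% in the other half: 3 points apart, the more downhill half the further along, but step by step no tie bears it out (a correlation of +0.08 between reaction energy and progress): in this class the two halves do not part clearly; this step is of the more downhill half. Beside two other classes computed alike, from the most downhill on, each with its median reaction energy and the median of how far the bonds have come at its saddle points: 118 steps of the kind a 1,3-dipolar cycloaddition of a nitrile oxide to an alkyne: -76.2 kcal/mol, 18%; 162 steps of the kind a [3,3]-sigmatropic rearrangement of an allylic cyanate or thiocyanate to an isocyanate or isothiocyanate: -29.8 kcal/mol, 38%; this step's own class, 210 steps: -9.5 kcal/mol, 45%. In this step's class the bonds have come within 4 points of the class's median in eight of ten or more of the steps: so much to allow for on a next step of the class.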